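`[CuH:1]<-1<-2(<-[CH:2](=[CH2:4]2)CN([C@@H]2c3c(cccc3)CC2)C2=CC(=O)c3c2cccc3)<-[P](C)(CCC[P]1(C)C)C`

The alkene in your question is C2-C4, the end of an allyl arm on a tertiary amine, and it sits side-on on Cu1, which also holds the hydride H1: `[CuH:1]<-1<-2(<-[CH:2](=[CH2:4]2)CN([C@@H]2c3c(cccc3)CC2)C2=CC(=O)c3c2cccc3)<-[P](C)(CCC[P]1(C)C)C>>[Cu:1]<-1(<-[P](C)(CCC[P]1(C)C)C)[CH2:4][CH2:2]CN([C@H]1CCc2ccccc21)C1c2ccccc2C(=O)C=1`. The amine nitrogen carries two further groups, both fused ring systems built on a benzene ring, and one of them bears a ketone with its own ring alkene. Neither ring system takes part in the drawn change. At the start Cu1 bears bis(dimethylphosphino)propane. The change drawn is an insertion of an alkene into a copper-hydrogen bond that leaves copper on the end carbon. Read the two drawings side by side and the moving atoms stand out. As the drawing has it, C2-H1 forms, and Cu1-H1 and Cu1-C2 break. OrbMol v2 (a neural network potential) provided both geometries and energies; the potential was trained to reproduce ωB97M-V/def2-TZVPD, and geometries and energies carry a correction from a small network, which learned at that level from related steps but from none that leave copper on the end carbon. Now for what the drawing leaves open. Which way round does the hydrogen add? The drawing set the direction of addition, the calculation did not find it, and the direction that puts Cu1 on C2 is not told here. Does the ketone or the ring alkene compete for H1? Whether the hydride would take another group of the molecule first was not examined. Which spin state applies? All three points were treated as singlets. And where does this account begin? This is one step of the cycle, from a complex treated as already formed. Now follow the atoms, starting with the hydride. Before the step Cu1-H1 is 1.57 Å, at the transition state 1.61 Å. Cu1-C2 is 2.14 Å before the step and 2.10 Å at the saddle. Turn next to the carbon receiving H1. C2-H1 is 1.66 Å at the saddle. The alkene itself comes last. C2-C4 passes from 1.37 Å before the step to 1.42 Å in the transition structure. After the step, the arm from C4 to the amine is a saturated chain. Bond lengths at the end are left out, as too few were checked. The zero is the starting form, with gas-phase electronic energy. The forward step has a 6.8 kcal/mol barrier. The barrier is that of one starting conformer. The same saddle point gives 25.0 kcal/mol for the reverse step. The second minimum sits 18.2 kcal/mol below the first. Zero-point energy is not part of the electronic energies, and a hydrogen moves in this step.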